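Student: When somebody quotes "the barrier" of this cycloaddition, which number is meant?

Let us begin with the structures as drawn. The diene `C/[CH:4]=[CH:2]/[CH:5]=[CH:3]/Cl` carries a methyl group on C4 and a chlorine on C3. In the aldehyde `FC(F)(F)[CH:7]=[O:8]` the trifluoromethyl group sits on C7, next to O8. Two bonds form, C4-C7 and C3-O8, and the reacting atoms make a ring of six atoms at the exo transition state. In the product `C[C@H:4]1[CH:2]=[CH:5][C@@H:3](Cl)[O:8][C@@H:7]1C(F)(F)F` C2-C5 rises to a double bond, and C2-C4, C3-C5 and C7-O8 drop to single bonds.

The forecaster reasoned that an aldehyde should be harder to add than an all-carbon partner. It thought that the trifluoromethyl group would bring the barrier down again. For the reaction energy the forecaster expected a release of energy, since two sigma bonds would replace two pi bonds. It reasoned that giving up the carbonyl pi bond would make this release smaller than in a carbon-only case.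

Now a convention is needed: energies are given in electronic energy at ωB97M-V/def2-TZVP//B3LYP-D3(BJ)/def2-SVP in the gas phase, unless something else is named, and a barrier is counted from the separated molecules. On these terms the saddle point stands at a barrier of 19.6 kcal/mol in electronic energy above the separated molecules at ωB97M-V/def2-TZVP//B3LYP-D3(BJ)/def2-SVP in the gas phase. On the height of the climb, the blind forecast of 25.0 kcal/mol for the barrier in electronic energy above the separated molecules at ωB97M-V/def2-TZVP//B3LYP-D3(BJ)/def2-SVP in the gas phase was 5.4 kcal/mol too high. The product side comes out with a -37.5 kcal/mol reaction energy in electronic energy between the separate, relaxed molecules of the two sides at ωB97M-V/def2-TZVP//B3LYP-D3(BJ)/def2-SVP in the gas phase. The blind forecast of -18.0 kcal/mol for the reaction energy in electronic energy between the separate, relaxed molecules of the two sides at ωB97M-V/def2-TZVP//B3LYP-D3(BJ)/def2-SVP in the gas phase was 19.5 kcal/mol too high.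

That is one answer to your question, and the same saddle point has others. Walk through the kinds of energy in turn. With the vibrations' ground level counted in, going from electronic energy to electronic energy with zero-point energy at B3LYP-D3(BJ)/def2-SVP in the gas phase raises the barrier, counted from the separated molecules, by 2.0 kcal/mol. As for the thermal terms, going from electronic energy to enthalpy at B3LYP-D3(BJ)/def2-SVP in the gas phase moves the barrier, counted from the separated molecules, by 1.0 kcal/mol, which counts as about the same. The next kind is the one that people quote for rates, and here the calculation gives a barrier of 35.7 kcal/mol in free energy (harmonic, 1 atm) above the separated molecules at ωB97M-V/def2-TZVP//B3LYP-D3(BJ)/def2-SVP in the gas phase. A refinement concerns the soft vibrations. In the treatment after Grimme each vibration's entropy lies between that of a harmonic oscillator and that of a free rotor, closer to the rotor the softer the vibration is, while zero-point energy and enthalpy stay harmonic. Treated in this way, the step has a barrier of 36.0 kcal/mol in free energy (low modes after Grimme, 1 atm) above the separated molecules at ωB97M-V/def2-TZVP//B3LYP-D3(BJ)/def2-SVP in the gas phase. With the other standard state it becomes a barrier of 34.1 kcal/mol in free energy (low modes after Grimme, 1 M) above the separated molecules at ωB97M-V/def2-TZVP//B3LYP-D3(BJ)/def2-SVP in the gas phase.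

Last comes the level of theory, with the geometries left untouched: keeping the structures of the saddle point and of the minima on both sides as B3LYP-D3(BJ)/def2-SVP gave them, the barrier in electronic energy above the separated molecules in the gas phase is 12.8 kcal/mol at B3LYP-D3(BJ)/def2-SVP, 17.9 kcal/mol at B3LYP-D3(BJ)/def2-TZVP, 22.0 kcal/mol at ωB97X-D/def2-TZVP and 19.6 kcal/mol at ωB97M-V/def2-TZVP.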